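Bonds to track in `CCOC(=O)[C:7](=[CH2:9])[CH2:4][N:3]=[N+:5]=[N-:6]>>CCOC(=O)[C:7]([CH2:9][N:6]=[N+:5]=[N-:3])=[CH2:4]`: N6-C9 forms and N3-C4 breaks. Read the left side from the ester group: it sits on C7, C7 carries the methylene C9 through a double bond, and C7 also carries C4, the methylene that holds the azide chain N3, N5, N6. N6 is the terminal nitrogen there, and it is the atom that has to reach C9. On the right side N6 sits on C9, N3 is the terminal nitrogen, and C4 is the new methylene end of the double bond. C4-C7 rises to a double bond and C7-C9 drops to a single bond. The ester group stays on C7 on both sides.

The step drawn here, read from left to right, is a [3,3]-sigmatropic shift of an allylic azide (Winstein rearrangement). The molecules on the two sides of this step are the same, though atoms have changed places: the step is degenerate.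

The geometries come from one level: the saddle point and the minima on both sides were optimised at B3LYP-D3(BJ)/def2-SVP, and every other level here is a single point on those structures. What happens to the barrier when the basis set changes and the functional stays? What happens when the functional changes and the basis set stays? And with both changed at once? How high is the barrier at each level? What follows is electronic energy at B3LYP-D3(BJ)/def2-SVP in the gas phase, with each barrier counted from the reactant at its lowest located minimum, wherever nothing else is named.

Basis set alone, same functional: in electronic energy in the gas phase, the change from B3LYP-D3(BJ)/def2-SVP to B3LYP-D3(BJ)/def2-TZVP//B3LYP-D3(BJ)/def2-SVP lowers the barrier, counted from the reactant at its lowest located minimum, by 2.8 kcal/mol. Functional alone, same basis set: in electronic energy in the gas phase, the change from B3LYP-D3(BJ)/def2-SVP to ωB97X-D/def2-SVP//B3LYP-D3(BJ)/def2-SVP raises the barrier, counted from the reactant at its lowest located minimum, by 5.2 kcal/mol. With functional and basis set both changed: in electronic energy in the gas phase, the change from B3LYP-D3(BJ)/def2-SVP to ωB97X-D/def2-TZVP//B3LYP-D3(BJ)/def2-SVP raises the barrier, counted from the reactant at its lowest located minimum, by 2.3 kcal/mol.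

Now the barriers themselves, in that same order, starting from the level of the geometry. In the calculation, the geometry's own level has a barrier of 26.7 kcal/mol at B3LYP-D3(BJ)/def2-SVP in the gas phase, in electronic energy, above the reactant at its lowest located minimum. The change of basis set gives a barrier of 23.9 kcal/mol at B3LYP-D3(BJ)/def2-TZVP//B3LYP-D3(BJ)/def2-SVP in the gas phase, in electronic energy, above the reactant at its lowest located minimum. The change of functional gives a barrier of 31.9 kcal/mol at ωB97X-D/def2-SVP//B3LYP-D3(BJ)/def2-SVP in the gas phase, in electronic energy, above the reactant at its lowest located minimum. Changing both gives a barrier of 29.0 kcal/mol at ωB97X-D/def2-TZVP//B3LYP-D3(BJ)/def2-SVP in the gas phase, in electronic energy, above the reactant at its lowest located minimum.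

Last come the reaction energies, in the same order of levels. From left side to right side, the geometry's own level has a reaction energy of 0.0 kcal/mol at B3LYP-D3(BJ)/def2-SVP in the gas phase, in electronic energy, between the reactant and the product, each at its lowest located minimum. The change of basis set gives a reaction energy of 0.0 kcal/mol at B3LYP-D3(BJ)/def2-TZVP//B3LYP-D3(BJ)/def2-SVP in the gas phase, in electronic energy, between the reactant and the product, each at its lowest located minimum. The change of functional gives a reaction energy of 0.0 kcal/mol at ωB97X-D/def2-SVP//B3LYP-D3(BJ)/def2-SVP in the gas phase, in electronic energy, between the reactant and the product, each at its lowest located minimum. Changing both gives a reaction energy of 0.0 kcal/mol at ωB97X-D/def2-TZVP//B3LYP-D3(BJ)/def2-SVP in the gas phase, in electronic energy, between the reactant and the product, each at its lowest located minimum.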